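`C=[C:6](/[N:3]=[CH:7]\C)[O:8]C`

The two reactions differ in one group alone, the substituent carried by O8: a methyl group in `C=[C:6](/[N:3]=[CH:7]\C)[O:8]C`, a hydroxy group in `C=[C:6](/[N:3]=[CH:7]\C)[O:8]O`. In each reactant O8 is bonded to C6, which in turn is bonded to N3, and N3 is double-bonded to C7. In each product, `C=[C:6]=[N:3][CH:7](C)[O:8]C` and `C=[C:6]=[N:3][CH:7](C)[O:8]O`, O8 sits on C7. Between the two drawings C7-O8 forms and C6-O8 breaks, and the four reacting atoms C6, N3, C7 and O8 make up a four-membered ring at the saddle point. The varied group therefore stands directly on an atom that takes part in both of these bonds. What does exchanging it do to the barrier? How are the two bonds to O8 held at each transition state, and where does each step come out in energy?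

On conventions, what follows is electronic energy at B3LYP-D3/TZVP in the gas phase wherever nothing else is named, with each barrier counted from the reactant as the data set optimised it on its own. The energies are the RGD1 data set's own, at B3LYP-D3/TZVP; the set assigned each saddle point to its reaction with a trained classifier and reports no path followed from any of them at a DFT level; bond orders and charges are ours, at B3LYP-D3(BJ)/def2-SVP on the data set's geometries. For the barrier, the calculation gives a clear statement: from the methyl member to the hydroxy member the barrier in electronic energy at B3LYP-D3/TZVP in the gas phase (above the reactant as the data set optimised it on its own) goes down by 2.2 kcal/mol, from 54.8 kcal/mol to 52.6 kcal/mol.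

O8 is attached to C6 in the reactant, and the bond that breaks is taken up next. According to the calculation, C6-O8 at the transition state of the methyl member, 1.64 Å, is shorter than that bond at the transition state of the hydroxy member, 1.85 Å. For the shares of change, by bond order is meant the Wiberg bond order in the IAO basis, at B3LYP-D3(BJ)/def2-SVP on the data set's geometries. By that measure, the share of its change in bond order that C6-O8 has made at the transition state of the hydroxy member, 55%, is larger than that at the transition state of the methyl member, 37%.

The bond that forms is treated in the same manner. The calculation finds that the share of its change in bond order that C7-O8 has made at the transition state of the methyl member, 60%, is larger than that at the transition state of the hydroxy member, 50%. Within each saddle point the two distances to O8 can also be set side by side: C7-O8 at the transition state of the methyl member, 1.73 Å, is longer than C6-O8, 1.64 Å, and C6-O8 at the transition state of the hydroxy member, 1.85 Å, is shorter than C7-O8, 1.89 Å. As to position, the calculation finds that the transition state is central in both members.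

The products differ in the same group as the reactants, and the energy of the whole step is the remaining quantity available for both members. The calculation finds that the reaction energy in electronic energy at B3LYP-D3/TZVP in the gas phase (between the molecules of the two sides, each as the data set optimised it on its own) for the methyl member, 5.6 kcal/mol, and that for the hydroxy member, 5.1 kcal/mol, are about the same.

There remains the length of the new bond at the two saddle points, where the calculation finds that C7-O8 at the transition state of the hydroxy member, 1.89 Å, is longer than that bond at the transition state of the methyl member, 1.73 Å. Which C7-O8 distance goes with which barrier in this pair?

In this pair the lower barrier in electronic energy at B3LYP-D3/TZVP in the gas phase goes with the longer C7-O8 distance at the transition state.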